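Start at the reactant end of the path, where every bond is still as drawn on the left of the arrow: `C/[N+:8]([CH2-:7])=[CH:3]/[C:4](C)=O.COC[CH:9]=[CH2:2]>>COC[C@@H:9]1[CH2:7][N:8](C)[C@H:3]([C:4](C)=O)[CH2:2]1`. As drawn, from left to right, this step is a 1,3-dipolar cycloaddition of an azomethine ylide to an alkene.

Take the partners one at a time, the way you would read them off a reaction scheme. The left-hand partner is `[CH2-:7]/[N+:8](C)=[CH:3]\[C:4](C)=O`. Its reacting chain runs from C7, a methylene end with a formal minus charge, through N8, which carries a methyl group and a formal plus charge, to C3, joined to N8 by a double bond. C3 holds one hydrogen and an acetyl group, whose carbonyl carbon is C4. The other partner is `[CH2:2]=[CH:9]COC`, with the double bond C2-C9. C2 is a methylene end; C9 carries one hydrogen and the methoxymethyl group.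

Now read across the arrow. The product holds a five-membered ring with one nitrogen in it, and that nitrogen keeps its methyl group. Both formal charges are gone. Two bonds form: C3-C2 and C7-C9. C2-C9 drops to a single bond, and so does C3-N8. The acetyl group stays on C3, next to N8 in the ring, and the methoxymethyl group stays on C9, which is joined to C7 and C2. C3 and C9 are the two stereocentres of the product as drawn. This path goes through the exo form of the transition state, with the acetyl carbonyl group s-cis to the reacting C3-N8 double bond.

Anyone planning to make this ring wants to know where the top of the climb lies, how high it is, and how the two ends of the path compare. Unless the sentence names something else, read every energy as electronic energy at B3LYP-D3(BJ)/def2-SVP in the gas phase and every barrier as measured from the complex of the two partners. Bond orders are Wiberg bond orders in the IAO basis and charges are IAO charges. The path has a single stage.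

Look at the atom pairs C3 and C2, and C7 and C9. 24% into the stretch of the path in which the bonds change, the electronic energy at B3LYP-D3(BJ)/def2-SVP in the gas phase stands at 5.1 kcal/mol above the complex of the two partners; C3-C2 is 2.64 Å long (bond order 0.13), C7-C9 is 2.45 Å long (0.18).

Where does the transition state lie? The transition state comes at 40% of the stretch of the path in which the bonds change. How high is it? Here the calculation finds a barrier that comes to 6.6 kcal/mol in electronic energy above the complex of the two partners at B3LYP-D3(BJ)/def2-SVP in the gas phase, and right beside it stands a barrier that comes to 8.8 kcal/mol in electronic energy above the complex of the two partners at ωB97M-V/def2-TZVP//B3LYP-D3(BJ)/def2-SVP in the gas phase. How far have the two forming bonds come at that point? At the transition state the two forming bonds stand, on average, at 29% of their change in bond order; under 40% counts as early and over 60% as late, so it is early; the per cent of the stretch measures something else, the place on the way.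

Past the top, look again at C3 and C2, and at C7 and C9. 50% into the stretch of the path in which the bonds change, the electronic energy at B3LYP-D3(BJ)/def2-SVP in the gas phase stands at 5.5 kcal/mol above the complex of the two partners; C3-C2 is 2.38 Å long (bond order 0.35), C7-C9 is 2.09 Å long (0.51).

The point at 50% of that stretch is not the path's end: its energy stands 44.1 kcal/mol above the minimum at the product end of the path. For the step as a whole, the calculation gives a reaction energy of -38.6 kcal/mol in electronic energy between the minima at the two ends of the path at B3LYP-D3(BJ)/def2-SVP in the gas phase.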